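Let us put both partners on the whiteboard and read what is drawn. The small one is `[N-:5]=[N+:8]=[O:3]`: three atoms in a row, with N5 at one end carrying the formal negative charge, N8 in the middle carrying the formal positive charge, and O3 at the other end. The other partner is `COC(=O)C1=CC(=O)[CH:6]=[CH:7]C1=O`, a six-membered carbon ring with two ring carbonyl groups and two ring double bonds. One of those double bonds carries the methyl ester group. The other one, C7-C6, carries only hydrogens, and each of its carbons sits next to a ring carbonyl group. The carbonyl group next to C7 is also the neighbour of the ester-bearing carbon; the carbonyl group next to C6 is the one across the ring.

The product is `COC(=O)C1=CC(=O)[C@@H:6]2[N:5]=[N:8][O:3][C@@H:7]2C1=O`. We read off it what has to happen. N5-C6 forms and O3-C7 forms. C7-C6 drops to a single bond, and so does N8-O3. N5, N8 and O3 stay linked in their chain, and a new ring is fused onto the carbon ring. At the transition state the reacting atoms O3, N8, N5, C6 and C7 form a ring of five atoms.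

What do we want to know? Does the path run through an intermediate or straight through? Where on the path does the transition state lie? How long are the two new bonds on the way up and near the product end? And how high is the barrier?

Two conventions go up in the corner of the board. For every energy we write, unless something else is named, an energy here is an electronic energy at B3LYP-D3(BJ)/def2-SVP in the gas phase, and a barrier is counted from the complex of the two partners. And by bond order is meant the Wiberg bond order in the IAO basis.

On the question of an intermediate, the path runs in one stage.

Now we walk along it from the reactant end, keeping our eyes on the two gaps between the partners, the one from O3 to C7 and the one from N5 to C6. Partway up the hill we stop and look: 26% into the stretch of the path in which the bonds change, the electronic energy at B3LYP-D3(BJ)/def2-SVP in the gas phase stands at 23.0 kcal/mol above the complex of the two partners; O3-C7 is 2.23 Å long (bond order 0.15), N5-C6 is 2.22 Å long (0.18).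

Next we ask where the top is. In the calculation, the transition state lies at 53% of the stretch of the path in which the bonds change, and judged by how far the bond changes have come, the transition state is central.

How high is that top? The path's own level yields a barrier of 29.8 kcal/mol in electronic energy above the complex of the two partners at B3LYP-D3(BJ)/def2-SVP in the gas phase. A second functional on the same geometries returns a barrier of 32.2 kcal/mol in electronic energy above the complex of the two partners at ωB97M-V/def2-TZVP//B3LYP-D3(BJ)/def2-SVP in the gas phase.

What remains is the far side of the hill. There we look at the same two contacts again, now as members of the new ring, and at where the energy stands against our zero: 98% into the stretch of the path in which the bonds change, the electronic energy at B3LYP-D3(BJ)/def2-SVP in the gas phase stands at 11.0 kcal/mol above the complex of the two partners; O3-C7 is 1.55 Å long (bond order 0.84), N5-C6 is 1.55 Å long (0.91).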